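`C[N-:2][N+:6]#[C:7]C(F)(F)F.CO/[CH:8]=[CH:4]/C`

Notes to self on the five atoms where the bonding changes: N2, N6, C7, C4 and C8 form a ring of five at the saddle point. N2, N6 and C7 come from `C[N-:2][N+:6]#[C:7]C(F)(F)F`, where N2 carries a methyl group and the negative formal charge, N6 the positive one, and C7 the trifluoromethyl group. C4 and C8 are the two alkene carbons of `CO/[CH:8]=[CH:4]/C`: C8 bears the methoxy group, C4 a methyl group.

Reading the drawn structures forward: C7-C4 forms and N2-C8 forms, which gives `CO[C@@H:8]1[N:2](C)[N:6]=[C:7](C(F)(F)F)[C@H:4]1C`. Along the way C7-N6, drawn triple at the start, ends as a double bond, and C4-C8 drops to a single bond. The product is a five-membered heterocycle with the methoxy and methyl groups on neighbouring carbons.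

The saddle point and the minima on both sides were optimised at B3LYP-D3(BJ)/def2-SVP in the gas phase. Every other level below is a single point on those structures.

Open questions for these notes. How high is the climb from the two free molecules to the saddle point? How much does the number depend on the level that is named with it? What does each level say about the energy of the ring closure as a whole?

Convention before any number: unless something else is named, an energy here is an electronic energy at B3LYP-D3(BJ)/def2-SVP in the gas phase, and a barrier is counted from the separated molecules.

At the geometry's own level the calculation finds a barrier of 0.2 kcal/mol in electronic energy above the separated molecules at B3LYP-D3(BJ)/def2-SVP in the gas phase. For the whole step it has a reaction energy in electronic energy between the separate, relaxed molecules of the two sides at B3LYP-D3(BJ)/def2-SVP in the gas phase that comes to -71.1 kcal/mol.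

Next, the same functional name with the other basis set. The single points yield a barrier of 4.4 kcal/mol in electronic energy above the separated molecules at B3LYP-D3(BJ)/def2-TZVP//B3LYP-D3(BJ)/def2-SVP in the gas phase. As for the shift, going from B3LYP-D3(BJ)/def2-SVP to B3LYP-D3(BJ)/def2-TZVP//B3LYP-D3(BJ)/def2-SVP, in electronic energy in the gas phase, raises the barrier, counted from the separated molecules, by 4.2 kcal/mol. The step as a whole comes with a reaction energy in electronic energy between the separate, relaxed molecules of the two sides at B3LYP-D3(BJ)/def2-TZVP//B3LYP-D3(BJ)/def2-SVP in the gas phase that comes to -62.4 kcal/mol.

Then the remaining level. Here the computed values are a barrier of 4.5 kcal/mol in electronic energy above the separated molecules at PBE0-D3(BJ)/def2-TZVP//B3LYP-D3(BJ)/def2-SVP in the gas phase and a reaction energy in electronic energy between the separate, relaxed molecules of the two sides at PBE0-D3(BJ)/def2-TZVP//B3LYP-D3(BJ)/def2-SVP in the gas phase that comes to -72.5 kcal/mol. Against the starting level, going from B3LYP-D3(BJ)/def2-SVP to PBE0-D3(BJ)/def2-TZVP//B3LYP-D3(BJ)/def2-SVP, in electronic energy in the gas phase, raises the barrier, counted from the separated molecules, by 4.3 kcal/mol.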